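Bonds to make and break, read off the labels in `C=[CH:3][O:6]C(C)O.[O:9]=[CH2:1]>>C=[CH:3][O:9][CH2:1][O:6]C(C)O`: C1-O6 and C3-O9 form, C3-O6 breaks. In this step two carbon-oxygen bonds form, a carbon-oxygen bond breaks and a carbon-oxygen double bond becomes a single bond; the steps of its class, steps that start from two molecules, taken from a public data set and computed anew, all share this pattern of bonds between the same elements. The sorting looks at the changing bonds and at which of them share an atom, at nothing beyond in the molecules; the members hold up to 10 non-hydrogen atoms.

Now the two molecules, for my own later reference. One is an ether with O6 as its bridge. On one side of O6 sits a vinyl group: C3 is the vinyl carbon attached to oxygen, and it carries one hydrogen and a double bond to a terminal methylene carbon. On the other side of O6 sits a carbon bearing a methyl group, a hydroxyl group and one hydrogen. The other molecule is formaldehyde: C1 carries two hydrogens and a double bond to O9. All species are neutral as drawn, with no formal charge on any atom. C1-O9 drops to a single bond in this step. At the saddle point the reacting atoms make a ring of four atoms, in the order C3, O6, C1, O9. New in the product is the methylene unit between two oxygens: C1, with its two hydrogens, now bears both O9 and O6. O9 also bears C3, and O6 has C1 as its new neighbour in place of C3.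

Gas phase, electronic energies, barriers from the separated molecules; the geometries come from B3LYP-D3(BJ)/def2-SVP. At B3LYP-D3(BJ)/def2-SVP this step's barrier is 57.5 kcal/mol, at ωB97M-V/def2-TZVP 57.8 kcal/mol: a move by +0.3 kcal/mol. For that change the class's median is +2.9 kcal/mol over 102 steps computed alike; eight of ten lie between +1.4 kcal/mol and +4.6 kcal/mol; this step lies under the lower end of that span. What carries over to a next step computed alike is the barrier at B3LYP-D3(BJ)/def2-SVP plus the class's median, with an allowance of 1.7 kcal/mol, as an estimate of the barrier at ωB97M-V/def2-TZVP: eight of ten or more of the counted steps lay inside. Taken as it is, this step's barrier at B3LYP-D3(BJ)/def2-SVP misses the one at ωB97M-V/def2-TZVP by 0.3 kcal/mol; the class's median added gives a sum of 60.4 kcal/mol, 2.6 kcal/mol away: outside the allowance; here the barrier at B3LYP-D3(BJ)/def2-SVP taken as it is lies nearer than the sum. The 102 steps counted include this step.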